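`C1CCC(/[CH:5]=[S+:1]/[O-:2])C1.FC(F)(F)[C:8]#[CH:7]`

Which bonds have to be made and broken among S1, O2, C5, C7 and C8? Read them off the reaction as drawn: `C1CCC(/[CH:5]=[S+:1]/[O-:2])C1.FC(F)(F)[C:8]#[CH:7]>>FC(F)(F)[C:8]1=[CH:7][C@H:5](C2CCCC2)[S:1][O:2]1`. As drawn, from left to right, this step is a 1,3-dipolar cycloaddition of a sulfine (a thiocarbonyl oxide) to an alkyne.

Let us go through the two molecules in turn. What is the left-hand molecule? It is the sulfine `[O-:2]/[S+:1]=[CH:5]/C1CCCC1`, and in it you see a chain of three atoms: C5 doubly bonded to S1, and S1 singly bonded to O2. The drawing puts a formal plus charge on S1 and a formal minus charge on O2. What sits on those atoms? C5 carries one hydrogen and a cyclopentyl ring, joined through one ring carbon. S1 carries no group beyond C5 and O2, and O2 none beyond S1. The other molecule is the alkyne `[CH:7]#[C:8]C(F)(F)F`, with C7 and C8 joined by a triple bond. C7 is the terminal carbon and bears one hydrogen. C8 bears the trifluoromethyl group, whose three fluorines stand on the carbon next to C8.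

Now the changes. Two bonds form: C5-C7 and O2-C8. Does any bond break outright? As drawn, none does. C5-S1 drops to a single bond. C7-C8 drops to a double bond. O2-S1 is drawn single on both sides, and the formal charges on S1 and O2 are gone in the product.

What do you get? The product `FC(F)(F)[C:8]1=[CH:7][C@H:5](C2CCCC2)[S:1][O:2]1` has a ring of five atoms, running S1, O2, C8, C7, C5 and back to S1. In that ring C8 bears the trifluoromethyl group and is bonded to O2. C7 keeps its hydrogen. C5 keeps its hydrogen and the cyclopentyl ring, and it is drawn as a stereocentre. S1 stands between C5 and O2 and carries no formal charge.

And on the way there? At the saddle point the reacting atoms, C5, C7, C8, O2 and S1, form a ring of five atoms. The path was followed from that saddle point to both of its ends. How far along it does the saddle point stand, and where does that put this step among others of its class?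

At B3LYP-D3(BJ)/def2-SVP in the gas phase: electronic energies, counted from the complex of the two partners; a bond's progress is the share made of its change in Wiberg bond order between the path's two ends. 12.8 kcal/mol up to the saddle point, -66.6 kcal/mol from end to end of the path. The saddle point has C5-C7 at 2.23 Å (bond order 0.33) and O2-C8 at 2.15 Å (bond order 0.27). On the mean the two forming bonds have come 28% of their way at the saddle point; the 405 steps of its class computed alike show a median of 30%, eight of ten between 28% and 31%: this step lies at the lower edge of that span, within a point of its end. Cut in two at their median reaction energy, -57.5 kcal/mol, these steps stand so: the more downhill half has its saddle points at a median of 29%, the other half at 30%: within a point of each other: in this class the two halves do not part; this step is of the more downhill half. Three classes, computed alike and ordered by their median reaction energies, each with that median and, behind it, the median of how far the bonds have come at its saddle points: this step's class, 405 steps: -57.5 kcal/mol, 30%; a transfer of two hydrogens from an amine borane to an imine, 36 steps: -19.1 kcal/mol, 38%; a [1,7]-sigmatropic hydrogen shift, 67 steps: -3.7 kcal/mol, 49%. On a next step of this step's class allow for 2 points to either side of the class's median: eight of ten or more of its steps lie within that. The def2-SVP basis is too small for the bonds of oxidised sulfur. On the same geometries the more reliable ωB97M-V/def2-TZVP gives this step a barrier of 20.3 kcal/mol and a reaction energy of -56.6 kcal/mol. At ωB97M-V/def2-TZVP the median reaction energy for this step's class would be about -50 kcal/mol in place of -57.5 kcal/mol.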